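On the left of `OC1(O)N=[C:9]1[NH2:3].O=[C:7]=[NH:2]>>O=[C:7]([NH:2][C:9]1=NC1(O)O)[NH2:3]` an amino group sits on C9, and a doubly bonded oxygen sits on C7. A class means here the same pattern of bonds that form, break or change their order, between the same elements; its members are steps of two public data sets, computed anew.

What does each molecule hold? One reactant, `[NH2:3][C:9]1=NC1(O)O`, is a three-membered ring of two carbons and one nitrogen. C9 is one of these carbons: it is doubly bonded to the ring nitrogen and carries the amino group, whose nitrogen is N3, with two hydrogens. The other ring carbon carries two hydroxyl groups. The second reactant, `[NH:2]=[C:7]=O`, is a chain of three heavy atoms with C7 in the middle, doubly bonded to oxygen on one side and to N2 on the other. N2 bears one hydrogen, and C7 bears none.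

Which bonds change? Two bonds form and one breaks. C7-N3 forms, N2-C9 forms, and C9-N3 breaks. N2-C7 drops to a single bond. The amino group passes from C9 to C7, and N2 takes its place on C9. All hydrogens stay where they are drawn: two on N3, one on N2, one on each hydroxyl oxygen.

Does the three-membered ring open? As drawn, it stands on both sides of the arrow, with its double bond to the ring nitrogen and its two hydroxyl groups in place.

Which atoms make up the saddle point's reacting core? There, C7, N3, C9 and N2 form a ring of four atoms.

What is new in `[NH2:3][C:7](=O)[NH:2][C:9]1=NC1(O)O`? C7 now bears three groups, its oxygen, N2 and the amino group, and N2 links C7 to the ring at C9.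

Geometries from B3LYP-D3(BJ)/def2-SVP; on them electronic energies in the gas phase, barriers from the separated molecules. At M06-2X/def2-TZVP this step's barrier is 38.3 kcal/mol, at ωB97M-V/def2-TZVP 37.2 kcal/mol: a move by -1.1 kcal/mol. In its class, 106 steps computed alike, the same change comes to -0.8 kcal/mol in the median and to between -1.7 kcal/mol and 0.0 kcal/mol in eight of ten: this step lies inside that span. The barrier at M06-2X/def2-TZVP with the class's median added came within 0.9 kcal/mol of the barrier at ωB97M-V/def2-TZVP in eight of ten or more of these steps: allow for as much on a next step of the class. This step's own sum, 37.5 kcal/mol, misses its barrier at ωB97M-V/def2-TZVP by 0.3 kcal/mol: within the allowance; with nothing added the two barriers lie 1.1 kcal/mol apart; this step is itself among the 106 steps counted.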